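Notes to self on the ring closure of `C/[CH:4]=[CH:3]\[C:5](O)=[C:9](\N)O` to `C[C@H:4]1[CH:3]=[C:5](O)[C@:9]1(N)O`, starting at the reactant end, where every bond is still as drawn.

What the drawing shows there: an open chain of four reacting carbons, C4, C3, C5, C9. C4 carries a methyl group and a hydrogen. C3 carries a hydrogen. C5 carries a hydroxyl group. C9 carries an amino group and a hydroxyl group. The chain has two double bonds with a single bond between them. C4 and C9 are the two ends and are unconnected.

What the product shows: a four-membered ring made of these same four carbons. The bond C9-C4 forms. C9-C5 drops to a single bond. C5-C3 rises to a double bond. C3-C4 drops to a single bond. So one new bond closes the ring and the double bonds shift along the chain. Both C4 and C9 end up as stereocentres with four different neighbours. The reacting atoms at the transition state form a ring of four atoms.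

Questions to carry along the path. Does the closure run through in one go or with a stop on the way? Where on the path does the transition state sit? How long is C9-C4 there, and how much bond is already in it? How high is the climb?

Conventions, so I can read these notes later: bond orders are Wiberg bond orders in the IAO basis and charges are IAO charges. For the energies, barriers are counted from the minimum at the reactant end of the path; unless something else is named they are given in electronic energy, in the gas phase, at B3LYP-D3(BJ)/def2-SVP.

On the shape of the path, the calculation gives that the path has a single stage. No intermediate to look for, then, and only one saddle point to locate.

Now walk to the top and look at the gap between the two chain ends. In the calculation, 46% into the stretch of the path in which the bonds change, the electronic energy at B3LYP-D3(BJ)/def2-SVP in the gas phase stands at 45.6 kcal/mol above the minimum at the reactant end of the path; C9-C4 is 2.25 Å long (bond order 0.44). That is the saddle point itself: the transition state comes at 46% of the stretch of the path in which the bonds change. As for its character, judged by how far the bond changes have come, the transition state is central.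

A related marker for the new bond alone: according to the calculation, C9-C4 reaches half of its change at 51% of the stretch of the path in which the bonds change.

The height of the climb comes out as a 45.6 kcal/mol barrier in electronic energy above the minimum at the reactant end of the path at B3LYP-D3(BJ)/def2-SVP in the gas phase. A single-point check on the same geometries gives a 46.7 kcal/mol barrier in electronic energy above the minimum at the reactant end of the path at ωB97M-V/def2-TZVP//B3LYP-D3(BJ)/def2-SVP in the gas phase.

Past the top, the thing to watch is still the distance between C4 and C9, now on the product side of the path. The calculation finds that 77% into the stretch of the path in which the bonds change, the electronic energy at B3LYP-D3(BJ)/def2-SVP in the gas phase stands at 35.7 kcal/mol above the minimum at the reactant end of the path; C9-C4 is 1.92 Å long (bond order 0.74).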